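`COC(=O)[C:2](C)=[N+:9]=[N-:4].N#C[C:1]#[C:6]C#N`

Which bonds have to be made, and which have to be given up, at C2, N9, N4, C1 and C6 in `COC(=O)[C:2](C)=[N+:9]=[N-:4].N#C[C:1]#[C:6]C#N>>COC(=O)[C@:2]1(C)[N:9]=[N:4][C:6](C#N)=[C:1]1C#N`?

The step drawn here, read from left to right, is a 1,3-dipolar cycloaddition of a diazo compound to an alkyne.

What are the two molecules? The diazo compound `COC(=O)[C:2](C)=[N+:9]=[N-:4]` holds three of the reacting atoms in a chain: C2, N9 and N4. C2 is double-bonded to N9, and N9 is double-bonded to N4. As drawn, N9 carries a formal positive charge and N4 a formal negative charge. The alkyne `N#C[C:1]#[C:6]C#N`, dicyanoacetylene, has C1 and C6 joined by a triple bond.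

What sits at the reacting atoms? C2 bears a methyl group and a methyl ester group, the ester joined to it through its carbonyl carbon, and C2 has no hydrogen. N4 stands at the end of the chain and bears nothing further. C1 and C6 each bear one cyano group, joined through the cyano carbon, so the alkyne has the same group at both ends.

Which bonds form? Two do. C2-C1 is a new bond, from the diazo carbon to one alkyne carbon. N4-C6 is a new bond, from the end nitrogen to the other alkyne carbon.

Which bonds are given up? None breaks outright, and every pair of atoms joined in the reactants stays joined. C2-N9 drops to a single bond. C1-C6 drops to a double bond.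

What is new in the product `COC(=O)[C@:2]1(C)[N:9]=[N:4][C:6](C#N)=[C:1]1C#N`? It has a neutral ring of five atoms, closed by the two new bonds. C2 is now a ring carbon with four single bonds, still bearing its methyl and ester groups, and it is a stereocentre as drawn. C1 and C6 keep their cyano groups, and the formal charges on N9 and N4 are gone.

Geometries from B3LYP-D3(BJ)/def2-SVP; on them electronic energies in the gas phase, barriers from the separated molecules. From M06-2X/def2-TZVP to ωB97M-V/def2-TZVP this step's barrier goes from 12.3 kcal/mol to 10.2 kcal/mol: by -2.1 kcal/mol. Over 226 steps of the class, computed alike, that change has a median of -1.9 kcal/mol; its middle eight tenths run from -2.4 kcal/mol to -1.4 kcal/mol: this step lies inside that span. What to allow for on a next step of this class computed alike: 0.5 kcal/mol around the barrier at M06-2X/def2-TZVP with the class's median added, as in eight of ten or more of these steps. For this step too the sum came within the allowance: 10.4 kcal/mol, 0.2 kcal/mol from its barrier at ωB97M-V/def2-TZVP.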